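Bonds to make and break, all to be read off `C[S@+:6]([CH2:9][CH:4]=[CH2:3])[CH-:7]c1ccco1>>C[S:6][C@@H:7](c1ccco1)[CH2:3][CH:4]=[CH2:9]`: C3-C7 and C9-S6. The step drawn here, read from left to right, is a [2,3]-sigmatropic rearrangement of an allylic sulfonium or ammonium ylide.

Start with the reactant, `[CH2:3]=[CH:4][CH2:9][S@@+:6](C)[CH-:7]c1ccco1`: one molecule, neutral overall, with two formal charges on neighbouring atoms. S6 carries the plus, C7 carries the minus. S6 bears three carbons: a methyl group, then C7, then the methylene carbon C9. The allyl chain starts at C9: C9 is singly bonded to C4, and C4 is doubly bonded to C3, the terminal methylene carbon of the chain. C7 bears one hydrogen and a furan ring, attached through the ring carbon next to the ring oxygen. S6 is drawn with a defined configuration, and C7 has none marked in the reactant.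

Now the changes, bond by bond. C3-C7 forms: the carbon with the formal minus gets joined to the far end of the allyl chain. C9-S6 breaks: the chain comes off sulfur at its other end. C4-C9 rises to a double bond. C3-C4 drops to a single bond. The methyl group and the furan ring stand on the same atoms on both sides of the arrow.

The product, `[CH2:9]=[CH:4][CH2:3][C@@H:7]([S:6]C)c1ccco1`, carries no formal charges. New in it is the carbon-carbon link at C7, which now bears a hydrogen, the furan ring, S6 and C3, and is drawn with a defined configuration. S6 is a neutral sulfide sulfur holding the methyl group and C7, and the chain ends in a new terminal alkene at C9.

B3LYP-D3(BJ)/def2-SVP, gas phase, for energies, geometries and harmonic frequencies alike; in this class one molecule passes through the saddle point, and both barriers count from the reactant at its lowest located minimum. The energy that vibrations keep at absolute zero, the zero-point energy, differs between starting point and saddle point: that difference is added. A correction of -0.6 kcal/mol leads from 3.7 kcal/mol in electronic energy to 3.1 kcal/mol with zero-point energy. Four in five of 31 counted reactions of the class show a correction from -1.2 kcal/mol to -0.5 kcal/mol, median -0.8 kcal/mol. A margin of 0.4 kcal/mol around the electronic barrier less 0.8 kcal/mol took in at least four in five of these reactions: keep it for a further reaction. Here: 3.7 kcal/mol less 0.8 kcal/mol leaves 2.9 kcal/mol, against 3.1 kcal/mol computed: 0.2 kcal/mol apart, inside the margin. On the same geometries the more reliable ωB97M-V/def2-TZVP gives this step an electronic barrier of 12.5 kcal/mol.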